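`CS(=O)(=O)/[CH:8]=[CH:6]/[CH:2]=[CH2:7].C[C:1](C(=O)C(F)(F)F)=[CH2:4]`

The conjugated chain runs C8, C6, C2, C7. A methylsulfonyl group sits on its end carbon C8, and the opposite end, C7, is a bare methylene. The second molecule is an alkene whose C1 carries both a methyl group and a trifluoroacetyl group, while its other end, C4, is a methylene as well. The reaction as drawn is `CS(=O)(=O)/[CH:8]=[CH:6]/[CH:2]=[CH2:7].C[C:1](C(=O)C(F)(F)F)=[CH2:4]>>CS(=O)(=O)[C@H:8]1[CH:6]=[CH:2][CH2:7][C@@:1](C)(C(=O)C(F)(F)F)[CH2:4]1`. The step drawn here, read from left to right, is a Diels-Alder reaction. Read from the drawing, C7-C1 and C8-C4 form. C2-C6 rises to a double bond, while C7-C2, C6-C8 and C1-C4 each drops to a single bond. The product ring holds six atoms: C8, C6, C2, C7, C1 and C4.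

At the saddle point, the reacting atoms form a ring of six atoms; the structure is endo, with trifluoroacetyl as the reference group, and s-cis. That saddle point and the minima on both sides were optimised at B3LYP-D3(BJ)/def2-SVP. Every other level in this discussion is a single point on those structures. Three questions stay open. What does each change of level do to the barrier? How high is the barrier at each level? What reaction energy does each level give? For all that comes, unless something else is named, barriers are counted from the separated molecules and given in electronic energy, in the gas phase, at B3LYP-D3(BJ)/def2-SVP.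

With the functional kept and the basis set changed, in electronic energy in the gas phase, the change from B3LYP-D3(BJ)/def2-SVP to B3LYP-D3(BJ)/6-31G(d)//B3LYP-D3(BJ)/def2-SVP raises the barrier, counted from the separated molecules, by 1.8 kcal/mol. With functional and basis set both changed, the calculation finds that in electronic energy in the gas phase, the change from B3LYP-D3(BJ)/def2-SVP to M06-2X/def2-TZVP//B3LYP-D3(BJ)/def2-SVP raises the barrier, counted from the separated molecules, by 9.5 kcal/mol. Again with both changed, in electronic energy in the gas phase, the change from B3LYP-D3(BJ)/def2-SVP to PBE0-D3(BJ)/def2-TZVP//B3LYP-D3(BJ)/def2-SVP raises the barrier, counted from the separated molecules, by 4.7 kcal/mol.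

The barriers themselves come next, in the same order of levels, with the level of the optimisation in front. In the calculation, the barrier in electronic energy above the separated molecules in the gas phase, always with the saddle point and the minima on both sides as optimised at B3LYP-D3(BJ)/def2-SVP, comes to 6.3 kcal/mol at B3LYP-D3(BJ)/def2-SVP, 8.1 kcal/mol at B3LYP-D3(BJ)/6-31G(d), 15.8 kcal/mol at M06-2X/def2-TZVP and 11.0 kcal/mol at PBE0-D3(BJ)/def2-TZVP.

Now the reaction energies, in that same order. The level of the optimisation gives a reaction energy of -47.2 kcal/mol at B3LYP-D3(BJ)/def2-SVP in the gas phase, in electronic energy, between the separate, relaxed molecules of the two sides. The first single point gives a reaction energy of -44.0 kcal/mol at B3LYP-D3(BJ)/6-31G(d)//B3LYP-D3(BJ)/def2-SVP in the gas phase, in electronic energy, between the separate, relaxed molecules of the two sides. Next comes a reaction energy of -41.4 kcal/mol at M06-2X/def2-TZVP//B3LYP-D3(BJ)/def2-SVP in the gas phase, in electronic energy, between the separate, relaxed molecules of the two sides. For the remaining level, the calculation has a reaction energy of -44.2 kcal/mol at PBE0-D3(BJ)/def2-TZVP//B3LYP-D3(BJ)/def2-SVP in the gas phase, in electronic energy, between the separate, relaxed molecules of the two sides.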